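Before any numbers, I look at what hangs on the ring in `C[C:8]1=[CH:2][C@@H:1](C2OCCO2)[O:7]1>>C[C:8](/[CH:2]=[CH:1]/C1OCCO1)=[O:7]`. C8 carries a methyl group, C2 carries one hydrogen, and C1 carries one hydrogen and a dioxolane ring. C1 is a stereocentre as drawn. The starting material is a four-membered ring of three carbons and one oxygen, with a double bond inside it. The product is an open chain: a methyl ketone with a trans double bond, the dioxolane ring still in place and the stereocentre gone. To get from one to the other, O7-C1 breaks. O7-C8 rises to a double bond, C2-C1 rises to a double bond, and C8-C2 drops to a single bond.

As drawn, from left to right, this step is a four-electron ring opening of a 2H-oxete.

By bond order is meant the Wiberg bond order in the IAO basis, by charge the IAO charge, at B3LYP-D3(BJ)/def2-SVP. Three things interest me at the top of the climb: how stretched the breaking bond is, how far the other three bonds have moved, and whether charge builds up at the two ends of the break.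

How long is the breaking bond at the saddle point? The starting ring has O7-C1 measuring 1.47 Å at the reactant end of the path, and the optimised saddle point has O7-C1 measuring 1.99 Å at the transition state. What has that done to its bond order? O7-C1 has made 47% of its change in bond order, which leaves an O7-C1 bond order of 0.52. The other three bonds stand at an O7-C8 bond order of 1.35, a C2-C1 bond order of 1.28 and a C8-C2 bond order of 1.47. Where does this point lie between the two ends of the step? The saddle point is central, and along the path the bonds change in one stage.

Now the charges at the two ends of the break. The oxygen goes from O7 with a charge of -0.39 e at the reactant end of the path to O7 with a charge of -0.45 e at the transition state. The carbon goes from C1 with a charge of 0.09 e at the reactant end of the path to C1 with a charge of 0.07 e at the transition state.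

For a planner of routes, the next question is how high the climb is. Unless something else is named, an energy here is an electronic energy at ωB97M-V/def2-TZVP on geometries from B3LYP-D3(BJ)/def2-SVP in the gas phase, and a barrier is counted from the reactant at its lowest located minimum. The calculation arrives at a 28.3 kcal/mol barrier in electronic energy above the reactant at its lowest located minimum at ωB97M-V/def2-TZVP//B3LYP-D3(BJ)/def2-SVP in the gas phase. Does a surrounding solvent move that figure? Going from the gas phase to a conductor-like polarizable continuum model of acetonitrile at B3LYP-D3(BJ)/def2-SVP, in electronic energy, moves the barrier, counted from the reactant at its lowest located minimum, by 0.9 kcal/mol, which counts as about the same. And where does the step end? The ring opening closes with a reaction energy of -22.9 kcal/mol in electronic energy between the separate, relaxed molecules of the two sides at ωB97M-V/def2-TZVP//B3LYP-D3(BJ)/def2-SVP in the gas phase.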